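Working blind, the forecaster could see the drawn structures and the bonds that change, and it could see no number from the calculation. The step on the page is `O=[S@:2]1[O:6][CH2:7][CH:4]=[CH:5][C@H:8]1c1ncco1>>O=[S:2]=[O:6].c1coc(/[CH:8]=[CH:5]/[CH:4]=[CH2:7])n1`. The step drawn here, read from left to right, is a retro-hetero-Diels-Alder loss of sulfur dioxide from a sultine to a diene.

Take the left side first. The ring has six atoms: S2, O6, C7, C4, C5 and C8. S2 also carries an oxygen outside the ring, C8 carries the oxazole ring, and C4 and C5 share the one double bond of the six-membered ring. On the right stand two molecules, sulfur dioxide and a diene with the oxazole on C8. To get there, C8-S2 breaks and C7-O6 breaks. C8-C5 rises to a double bond, C4-C7 rises to a double bond, O6-S2 rises to a double bond, and C5-C4 drops to a single bond. C7 becomes the methylene end of the diene.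

The forecaster reasoned that the oxazole on C8 could spread out developing radical or charge character as the bond to sulfur stretched. It reasoned that carbon-sulfur bonds were long and weak beside carbon-oxygen bonds. The forecaster concluded that C8-S2 would be the more stretched of the two at the transition state. The forecaster argued that C7-O6 would stay the shorter of the two, since it started shorter and C7 had no stabilising group beyond the emerging diene. The forecaster judged the barrier by three things: the weak carbon-sulfur bond, the help from the oxazole and the conjugation building in the diene. The forecaster pictured both bonds substantially but not completely broken and the diene only partly planar, and it concluded that the transition state would be central.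

Now to the computed structures. The calculation locates a saddle point with a single imaginary frequency of 460i cm-1. At that saddle point the reacting atoms form a ring of six atoms, endo in shape. The path runs in one stage.

Start with the bond to sulfur. The optimised structures show C8-S2 at 1.91 Å at the reactant end of the path and C8-S2 at 2.44 Å at the transition state. The forecast of 2.45 Å for C8-S2 came out 0.01 Å too long, which counts as a hit. On the oxygen side, the same structures show C7-O6 at 1.43 Å at the reactant end of the path and C7-O6 at 1.85 Å at the transition state. The forecast of 2.05 Å for C7-O6 came out 0.20 Å too long. C7-O6 makes up 93% of the stretching of the two breaking bonds in the imaginary mode, and C8-S2 makes up 7% of the stretching of the two breaking bonds in the imaginary mode.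

Next comes the question of how far each bond has travelled. Bond orders are Wiberg bond orders in the IAO basis and charges are IAO charges, at B3LYP-D3(BJ)/def2-SVP. The bond order of C8-S2 at the transition state, 0.30, is smaller than that of C7-O6, 0.49. Within the forming diene, the saddle point has a bond order of 1.34 for C8-C5 at the transition state and a bond order of 1.34 for C4-C7. The same structure has a bond order of 1.49 for C5-C4 and a bond order of 1.08 for O6-S2. C8-S2 stands at 63% of its change in bond order, and C7-O6 stands at 48% of its change in bond order. On average the two breaking bonds stand at 56% of their change in bond order. The blind forecast that the transition state would be central holds: this is a central transition state.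

That leaves the energies. What follows is free energy (low modes after Grimme, 1 M) at B3LYP-D3(BJ)/def2-TZVP on geometries from B3LYP-D3(BJ)/def2-SVP in the gas phase wherever nothing else is named, with each barrier counted from the reactant at its lowest located minimum. For the whole step the calculation gives a -18.0 kcal/mol reaction energy in free energy (low modes after Grimme, 1 M) between the separate, relaxed molecules of the two sides at B3LYP-D3(BJ)/def2-TZVP//B3LYP-D3(BJ)/def2-SVP in the gas phase. The climb to the saddle point is the remaining question. On the geometries optimised at B3LYP-D3(BJ)/def2-SVP, the saddle point's and those of the minima on both sides, the barrier in free energy (low modes after Grimme, 1 M) above the reactant at its lowest located minimum in the gas phase comes to 13.7 kcal/mol at B3LYP-D3(BJ)/def2-SVP, 20.2 kcal/mol at M06-2X/def2-TZVP, 20.8 kcal/mol at ωB97M-V/def2-TZVP, 19.1 kcal/mol at ωB97X-D/def2-TZVP and 9.8 kcal/mol at B3LYP-D3(BJ)/def2-TZVP. The blind forecast of 28.0 kcal/mol for the barrier in free energy (low modes after Grimme, 1 M) above the reactant at its lowest located minimum at B3LYP-D3(BJ)/def2-TZVP//B3LYP-D3(BJ)/def2-SVP in the gas phase came out 18.2 kcal/mol too high.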